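`CO[C:4](=[O:6])[N-:7][N+:3]#[C:2]c1cccc(C(F)(F)F)c1`

At one end of the reactant, C2 carries a phenyl ring with a trifluoromethyl group meta to the point of attachment. At the other end, N7 carries a methoxycarbonyl group, whose carbonyl carbon C4 bears the methoxy group and the carbonyl oxygen O6. Between these two ends stands N3, drawn with a triple bond to C2 and a single bond to N7. N3 bears a formal positive charge and its neighbour N7 a formal negative charge. The reaction is drawn as `CO[C:4](=[O:6])[N-:7][N+:3]#[C:2]c1cccc(C(F)(F)F)c1>>CO[c:4]1[o:6][c:2](-c2cccc(C(F)(F)F)c2)[n:3][n:7]1`. As drawn, from left to right, this step is a ring closure of an N-acyl nitrile imine to a 1,3,4-oxadiazole. The ring closes through the carbonyl oxygen of the alkoxycarbonyl group on nitrogen, not through that group's alkoxy oxygen. Read along the reactant, O6, C4, N7, N3 and C2 make up an open chain of five atoms, with the methoxy group as a branch on C4 and the aryl group as a branch on C2. The new bond C2-O6 forms between the two ends of that chain. C4-O6 drops to a single bond, and N7-C4 rises to a double bond. C2-N3, triple in the reactant, is drawn double in the product. The product is neutral as drawn, with neither formal charge left. Its five-membered ring holds two carbons, two adjacent nitrogens and one oxygen, with the methoxy group on one ring carbon and the aryl group on the other. Electronic energies in the gas phase, barriers from the reactant at its lowest located minimum; both levels on geometries from B3LYP-D3(BJ)/def2-SVP. This step's barrier is 9.2 kcal/mol at B3LYP-D3(BJ)/def2-SVP and 8.9 kcal/mol at B3LYP-D3(BJ)/def2-TZVP: it moves by -0.3 kcal/mol. The class's own record, 102 steps computed alike: a median move of -0.2 kcal/mol, eight of ten from -0.8 kcal/mol to -0.1 kcal/mol: this step lies inside that span. The class's median move is small, -0.2 kcal/mol, so it is the allowance that counts; take the barrier at B3LYP-D3(BJ)/def2-SVP of a next step computed alike and add the median of its class; the barrier at B3LYP-D3(BJ)/def2-TZVP should lie within 0.6 kcal/mol of that: of the steps counted, eight of ten or more bear that out. With nothing added this step's barriers at B3LYP-D3(BJ)/def2-SVP and at B3LYP-D3(BJ)/def2-TZVP lie 0.3 kcal/mol apart; the sum with the median, 9.0 kcal/mol, is 0.1 kcal/mol off, within the allowance. This step is not among the 102 steps counted.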